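I start from the step as drawn: `c1ccc([C:8]2=[CH:5][CH:2]=[CH:7][C@@H:6]2[SiH3:1])cc1>>c1ccc([C:8]2=[CH:6][C@@H:7]([SiH3:1])[CH:2]=[CH:5]2)cc1`. Si1-C6 has to break and Si1-C7 has to form. That makes one bond lost and one new bond. The ring has to answer this. C7-C2 drops to a single bond, and C5-C8 drops to a single bond. C6-C8 rises to a double bond, and C2-C5 rises to a double bond. C8 carries the phenyl ring in both drawings. The ring has five carbons in both drawings. The step drawn here, read from left to right, is a [1,5]-sigmatropic shift of a silyl group around a cyclopentadiene ring.

So what do I need to know? How high is the saddle point between these two structures? What does "the barrier" come to once I ask which kind of energy I mean? Does the number stay put from one kind to the next? And where does the step end, measured from its start?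

I fix my terms now: what follows is electronic energy at ωB97M-V/def2-TZVP on geometries from B3LYP-D3(BJ)/def2-SVP in the gas phase wherever nothing else is named, with each barrier counted from the reactant at its lowest located minimum. Moving the silyl group from C6 to C7 costs a 12.6 kcal/mol barrier in electronic energy above the reactant at its lowest located minimum at ωB97M-V/def2-TZVP//B3LYP-D3(BJ)/def2-SVP in the gas phase. That is my reference.

Now I add the zero-point term. This gives me a 12.2 kcal/mol barrier in electronic energy with zero-point energy above the reactant at its lowest located minimum at ωB97M-V/def2-TZVP//B3LYP-D3(BJ)/def2-SVP in the gas phase. Going from electronic energy to electronic energy with zero-point energy at B3LYP-D3(BJ)/def2-SVP in the gas phase moves the barrier, counted from the reactant at its lowest located minimum, by 0.4 kcal/mol, which counts as about the same.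

Enthalpy is my next stop. The enthalpy of activation is the difference in enthalpy between the saddle point and the reactant, the heat that has to be supplied at constant pressure to reach the saddle point. Here I get an 11.8 kcal/mol barrier in enthalpy above the reactant at its lowest located minimum at ωB97M-V/def2-TZVP//B3LYP-D3(BJ)/def2-SVP in the gas phase. Going from electronic energy to enthalpy at B3LYP-D3(BJ)/def2-SVP in the gas phase moves the barrier, counted from the reactant at its lowest located minimum, by 0.8 kcal/mol, which counts as about the same.

Free energy comes next, and the calculation has a 12.7 kcal/mol barrier in free energy (harmonic, 1 atm) above the reactant at its lowest located minimum at ωB97M-V/def2-TZVP//B3LYP-D3(BJ)/def2-SVP in the gas phase. Treating the low modes differently, I arrive at a 12.7 kcal/mol barrier in free energy (low modes after Grimme, 1 atm) above the reactant at its lowest located minimum at ωB97M-V/def2-TZVP//B3LYP-D3(BJ)/def2-SVP in the gas phase.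

The standard state is the last thing I change. One entry is a 12.7 kcal/mol barrier in free energy (harmonic, 1 M) above the reactant at its lowest located minimum at ωB97M-V/def2-TZVP//B3LYP-D3(BJ)/def2-SVP in the gas phase. Its counterpart is a 12.7 kcal/mol barrier in free energy (low modes after Grimme, 1 M) above the reactant at its lowest located minimum at ωB97M-V/def2-TZVP//B3LYP-D3(BJ)/def2-SVP in the gas phase. Going from electronic energy to free energy (low modes after Grimme, 1 M) at B3LYP-D3(BJ)/def2-SVP in the gas phase moves the barrier, counted from the reactant at its lowest located minimum, by 0.1 kcal/mol, which counts as about the same.

Now I turn to where the step leads. The path has a reaction energy in electronic energy between the minima at the two ends of the path at B3LYP-D3(BJ)/def2-SVP in the gas phase that comes to 1.7 kcal/mol. The step has a reaction energy in electronic energy between the minima at the two ends of the path at ωB97M-V/def2-TZVP//B3LYP-D3(BJ)/def2-SVP in the gas phase that comes to 0.7 kcal/mol.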